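Let us put both on the board and only then talk about either. `C[N:10]([N:6](N)[CH:7](C)N)[CH3:3]>>C[N-:10][N+:6](=[NH2+])[C-:7](C)N.[CH4:3]` is the first reaction, and `C/C(=N/[C:11]#[CH:4])O[CH3:1]>>CC1=N[C:11](=[CH2:4])[CH2:1]O1` is the second reaction. They share no molecule, and we take them one at a time.

We start with the first reaction. What goes in is a single molecule, `C[N:10]([N:6](N)[CH:7](C)N)[CH3:3]`, a chain of carbon and nitrogen atoms drawn with single bonds throughout. N6 sits in the middle: it bears an amino group, it is bonded to the carbon C7, and it is bonded to the nitrogen N10. C7 carries a methyl group, an amino group of its own and the hydrogen H7. N10 carries two methyl groups, and one of them is C3. Now we read the arrow. C7-H7 breaks, and C3-N10 breaks. C3-H7 forms. That makes one bond that forms and two that break. The hydrogen leaves one carbon and ends on another, and the methyl carbon it lands on lets go of its nitrogen in the same step. What comes out is methane, `[CH4:3]`, and beside it `C[N-:10][N+:6](=[NH2+])[C-:7](C)N`. This other fragment is drawn with formal charges that were absent at the start: a negative one on N10, a negative one on C7, a positive one on N6, and a positive one on the former amino nitrogen, which is now drawn with a double bond to N6.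

How high is the saddle point between these two ends? We need a convention to count from. Each barrier is counted from the minimum at the reactant end of the path; all stand at ωB97M-V/def2-TZVP on geometries from B3LYP-D3(BJ)/def2-SVP in the gas phase. Zero-point and thermal terms come from the frequencies at B3LYP-D3(BJ)/def2-SVP, at 298.15 K. The first reaction's barrier in kcal/mol: electronic energy 78.1; with zero-point energy 72.9; enthalpy 73.3; free energy (harmonic, 1 atm) 71.9; free energy (low modes after Grimme, 1 M) 72.3.

Now the second reaction. Again a single molecule goes in, `C/C(=N/[C:11]#[CH:4])O[CH3:1]`. At its centre is a carbon-nitrogen double bond. The carbon of that double bond bears a methyl group and a methoxy group, and the methoxy carbon is C1, with H1 among its hydrogens. The nitrogen bears an ethynyl group: C11 is the carbon on nitrogen, C4 the terminal carbon with its one hydrogen. We read the arrow again. C1-H1 breaks. C4-H1 forms, and C1-C11 forms. Two bonds form here and one breaks. The link between C11 and C4, drawn triple at the start, is drawn double at the end. At the transition state the reacting atoms, C1, H1, C4 and C11, form a ring of four atoms. The product, `CC1=N[C:11](=[CH2:4])[CH2:1]O1`, is one molecule. It holds a ring of five atoms that was not there at the start: one oxygen, one nitrogen and three carbons, with the carbon-nitrogen double bond kept inside it. Outside the ring stands a new methylene end, double-bonded to a ring carbon. No formal charge is drawn anywhere. From electronic energy to free energy, the second reaction's barrier in kcal/mol reads 74.3, 71.5 (zero-point energy added), 70.8 (enthalpy), 72.4 (free energy, harmonic, 1 atm), 72.3 (free energy, low modes after Grimme, 1 M).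

We look at the drawings again and set them next to each other. In both, a hydrogen leaves one carbon and ends on another carbon of the same molecule. In both, everything starts from one species drawn free of formal charges. From there they part. The first reaction has four nitrogen atoms and no oxygen, single bonds alone at the start, and it ends with methane cut off and formal charges on what remains. The second reaction has one nitrogen and one oxygen, a triple and a double bond at the start, and it ends with a ring closed and nothing split off. There is much that differs, then, and we keep that in mind while we read the numbers.

On the count of molecules, the first reaction turns one molecule into two, the second reaction one into one; in both a hydrogen is among the atoms whose bonds form or break. What does zero-point energy do to each barrier? In the calculation, adding zero-point energy moves the first reaction's barrier by -5.2 kcal/mol and the second reaction's by -2.8 kcal/mol: the first reaction's step is the lower by 2.4 kcal/mol. Which single step along the five kinds of energy is the largest in size? The largest single step in size is the same in both reactions, zero-point energy: -5.2 kcal/mol in the first, -2.8 kcal/mol in the second. How do these zero-point steps stand among other computed reactions? -5.2 kcal/mol is the first reaction's zero-point step; the 1,593 computed reactions in which one molecule ends as more have a median of -4.2 kcal/mol, with the first tenth at -6.1 kcal/mol and the last at -2.3 kcal/mol: it lies between the two tenths. Among the 5,426 computed reactions in which one molecule stays one the zero-point step has a median of -2.2 kcal/mol and its first and last tenth at -3.9 kcal/mol and -0.9 kcal/mol: the second reaction's, -2.8 kcal/mol, lies between these two tenths. And the standard state, which changes in the last kind of energy? A move of the standard state from 1 atm to 1 M changes neither free-energy barrier: one species goes in and one saddle point comes out in each reaction. Where does all this leave the two barriers relative to each other? In electronic energy the first reaction's barrier is the higher by 3.8 kcal/mol; in free energy (low modes after Grimme, 1 M) the two are equal: the gap has closed. Is this ordering of the zero-point steps common among such pairs? The zero-point step is the lower for the reaction whose molecule ends as more, as in 73 of 100 pairs of this kind.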